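Which bonds change in `COC(OC)[C:2]#[C:9][CH2:5][N+:4](C)(C)[O-:6]>>COC(OC)[C:2](=[C:9]=[CH2:5])[O:6][N:4](C)C`, and where does the barrier of this step stand in its class?

The step drawn here, read from left to right, is a [2,3] shift of propargylamine N-oxides to O-allenyl hydroxylamines.

C2-O6 has to be made and C5-N4 has to be broken. The reactant is an amine oxide on a propargyl chain: N4 bears a formal positive charge, two methyl groups, the oxygen O6 with a formal negative charge, and the methylene carbon C5. C5 is bonded to the alkyne carbon C9, and C9 is joined by a triple bond to C2. C2 bears a dimethoxymethyl group, a carbon with two methoxy groups and one hydrogen. In the product, O6 stands on C2 and links it to N4, which now has no formal charge. C2-C9, a triple bond in the reactant, is a double bond in the product, and C9-C5, a single bond in the reactant, rises to a double bond. The product is an allene, with C9 doubly bonded to both neighbours and C5 as its methylene end.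

Every barrier is taken from the reactant at its lowest located minimum; the geometries are those optimised in the gas phase, and a solvent model enters by single-point energies on them; the level is B3LYP-D3(BJ)/def2-SVP throughout, and the kind of energy is electronic. From a conductor-like polarizable continuum model of acetonitrile to the SMD (solvation model based on density) continuum model of acetonitrile this step's barrier goes from 15.9 kcal/mol to 14.7 kcal/mol; the shift with the change of model is -1.2 kcal/mol. Taking the 36 counted steps of the class together, a median shift of -1.1 kcal/mol is found, and a span of -1.7 kcal/mol to -0.8 kcal/mol for eight of ten; this step, itself counted, lies within that span. For a further step that belongs to this class, the barrier in the SMD model of acetonitrile is estimated as the one in the conductor-like model of acetonitrile less 1.1 kcal/mol; the margin on that is 0.6 kcal/mol (so far does the span reach from its median); what the margin covers is the shift's spread among the counted steps, not a model's error; the margin of this class is larger than half of its median shift (0.6 kcal/mol against 1.1 kcal/mol): in eight of ten counted steps the barrier shifts the same way, by -1.7 kcal/mol at one end and -0.8 kcal/mol at the other, so the class gives the direction and not the size. Carried out on this step, the rule gives 15.9 kcal/mol less 1.1 kcal/mol, that is 14.8 kcal/mol, beside 14.7 kcal/mol computed in the SMD model of acetonitrile; the gap, 0.1 kcal/mol, lies inside the margin; the barrier in the conductor-like model of acetonitrile, left as it is, lies 1.2 kcal/mol from the value computed in the SMD model of acetonitrile. On the same geometries the more reliable ωB97M-V/def2-TZVP puts this step's gas-phase barrier 9.5 kcal/mol higher than B3LYP-D3(BJ)/def2-SVP does.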